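Let us start from the drawing, `[O:5]=[CH2:2].C[CH2:8][O:3]CN>>C[CH2:8][O:5][CH2:2][O:3]CN`, and ask what sits on the reacting atoms. The steps classed with this one are steps that start from two molecules, taken from a public data set and computed anew; they share one pattern of bonds with it: two carbon-oxygen bonds form, a carbon-oxygen bond breaks and a carbon-oxygen double bond becomes a single bond. For the class it counts which bonds change and which of them share an atom, nothing else in the molecules; no member has more than 10 non-hydrogen atoms. What do you have on the left? The small molecule is formaldehyde: C2 carries two hydrogens and a double bond to O5, and it has no other neighbour. The partner is an ether with two different arms on O3. One arm is an ethyl group, joined through its methylene carbon C8, and a methyl group sits next to that reacting carbon. The other arm is an aminomethyl group, a methylene carbon bearing a primary amine, and it stands on O3 beyond the reacting atoms. Which bonds have to change? C8-O3 breaks, and the ethyl group comes off O3. C8-O5 forms, which hands that ethyl group to the formaldehyde oxygen. C2-O3 forms, and C2-O5 drops to a single bond. At the transition state C2, O3, C8 and O5 make up a ring of four atoms. And what is new in the product? It is one open chain in which C2 is a methylene between O3 and O5, with O5 bearing the ethyl group and O3 the aminomethyl group. Geometries from B3LYP-D3(BJ)/def2-SVP; on them electronic energies in the gas phase, barriers from the separated molecules. At B3LYP-D3(BJ)/def2-SVP this step's barrier is 56.6 kcal/mol, at ωB97M-V/def2-TZVP 60.9 kcal/mol: a move by +4.3 kcal/mol. Its class, 102 steps computed alike, has a median of +2.9 kcal/mol for that change, with eight of ten from +1.4 kcal/mol to +4.6 kcal/mol: this step lies inside that span. What carries over to a next step computed alike is the barrier at B3LYP-D3(BJ)/def2-SVP plus the class's median, with an allowance of 1.7 kcal/mol, as an estimate of the barrier at ωB97M-V/def2-TZVP: in the class itself that held for eight of ten or more of the steps. Left as it stands, this step's 56.6 kcal/mol at B3LYP-D3(BJ)/def2-SVP lies 4.3 kcal/mol from its barrier at ωB97M-V/def2-TZVP; once the median is added the distance is 1.4 kcal/mol (the sum: 59.5 kcal/mol): within the allowance. This step is one of the 102 steps counted.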